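In `C=C/[CH:3]=[N+:8](/C)[CH2-:1].N#CC[CH:4]=[CH2:5]>>C=C[C@H:3]1[N:8](C)[CH2:1][CH2:5][C@@H:4]1CC#N`, the bonds to be made are C3-C4 and C1-C5, and the bonds to be given up are the double bonds C3-N8 and C4-C5, each of which drops to a single bond. As drawn, from left to right, this step is a 1,3-dipolar cycloaddition of an azomethine ylide to an alkene. Two molecules stand on the left side. The ylide `C=C/[CH:3]=[N+:8](/C)[CH2-:1]` is a chain of three atoms, C3, N8 and C1. C3 carries one hydrogen and a vinyl group and is double-bonded to N8; N8 bears a methyl group and the formal positive charge; C1 is a methylene carbon with the formal negative charge. The alkene `N#CC[CH:4]=[CH2:5]` has its double bond between C4 and C5. C4 carries one hydrogen and a cyanomethyl group, in which a methylene carbon links the cyano group to C4, and C5 is the methylene end of the alkene. The product `C=C[C@H:3]1[N:8](C)[CH2:1][CH2:5][C@@H:4]1CC#N` is a neutral pyrrolidine, a five-membered ring that runs N8, C1, C5, C4, C3 and back to N8. The formal charges of N8 and C1 are absent from it. The vinyl group on C3 and the cyanomethyl group on C4 stand on neighbouring ring carbons, and C3 and C4 are both stereocentres as drawn. A reaction energy is the difference between the separate, relaxed molecules of the two sides; all energies are electronic energies in the gas phase; one set of geometries, optimised at B3LYP-D3(BJ)/def2-SVP, serves both levels. This step's reaction energy is -65.9 kcal/mol at M06-2X/def2-TZVP and -71.1 kcal/mol at ωB97M-V/def2-TZVP: a shift of -5.2 kcal/mol. Over 449 counted steps of this class, the shift has its median at -4.5 kcal/mol; -5.3 kcal/mol to -3.6 kcal/mol holds eight of ten; among those counted, this step lies inside that span. For a further step in this class, take 4.5 kcal/mol off its reaction energy at M06-2X/def2-TZVP to estimate the one at ωB97M-V/def2-TZVP; the margin is 0.9 kcal/mol, as far as that span reaches from the median; that margin is on the change of level alone. Worked on this step, -65.9 kcal/mol less 4.5 kcal/mol makes -70.4 kcal/mol, where ωB97M-V/def2-TZVP gives -71.1 kcal/mol; 0.7 kcal/mol apart, inside the margin.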